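Study notes on a single step: `[H]/N=C(/C)[CH2:5][N+:6]#[C-:4]>>[H]/N=C(/C)[CH2:5][C:4]#[N:6]`.

The forecaster thought of an isocyanide-to-nitrile rearrangement on sight, with the alkyl group on the nitrogen migrating to the terminal carbon.

Reading the drawing comes next. C5 is a methylene carbon, joined to the imine carbon on one side and to N6 on the other. N6 bears the formal positive charge and C4 the formal negative one, and the two are linked by a triple bond. The imine carbon also carries a methyl group, and the imine nitrogen carries a hydrogen. In the same step C5-C4 forms and C5-N6 breaks, while C4 and N6 stay joined.

The forecaster pictured C5 sliding from N6 to C4 through a cyclic arrangement. It reasoned that C5 would bridge both atoms at the saddle point. Shifts of this kind should be symmetric in geometry, it argued, with C5 roughly equidistant from the two termini. The forecaster expected both partial bonds to be stretched. It assumed that the cost of the climb would lie in bending the triple bond and reaching that cyclic arrangement. The forecaster reasoned that the imine neighbour would add a bit to the barrier compared with a simple methyl group, since the migrating carbon would have to carry electron density, but that inference is mistaken, as the imine is an acceptor and would stabilise extra electron density on that carbon. It expected the charge separation to collapse into the much more stable nitrile. The forecaster thought that this release of energy should pull the transition state somewhat toward the reactant side. It still judged that the near-equal partial bonds and the exothermicity would make the position central.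

Now the calculation, geometry before energy, beginning with C5-N6, the bond that breaks. The optimised structure has a C5-N6 distance of 1.42 Å at the reactant end of the path. Next comes a C5-N6 distance of 1.83 Å at the transition state. The forecast of 1.80 Å for C5-N6 came out 0.03 Å too short, which counts as a hit.

Then C5-C4, the bond that forms. The computed path closes with a C5-C4 distance of 1.46 Å at the product end of the path. The computed geometry also shows a C5-C4 distance of 1.82 Å at the transition state. The forecast of 1.85 Å for C5-C4 came out 0.03 Å too long, which counts as a hit.

Distances alone leave open how much bonding remains at the top of the path, so bond orders are the next thing to look at. Bond orders are Wiberg bond orders in the IAO basis and charges are IAO charges, at B3LYP-D3(BJ)/def2-SVP. The saddle point carries C5-C4 with a bond order of 0.52 at the transition state and C5-N6 with a bond order of 0.47. Counted as progress, C5-C4 stands at 47% of its change in bond order, and C5-N6 stands at 55% of its change in bond order. The two forming and breaking bonds have made 51% of their change in bond order on average, with a synchronicity of 0.93 at the transition state. Along the path the bonds change in one stage. The blind forecast that the transition state would be central holds: the transition state is central.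

Energies come last, and they need their convention. Energies are given in electronic energy at ωB97M-V/def2-TZVP//B3LYP-D3(BJ)/def2-SVP in the gas phase, unless something else is named, and a barrier is counted from the minimum at the reactant end of the path. The step as a whole comes with a reaction energy of -21.1 kcal/mol in electronic energy between the minima at the two ends of the path at ωB97M-V/def2-TZVP//B3LYP-D3(BJ)/def2-SVP in the gas phase. How high is the climb from the reactant? The calculation arrives at a barrier in electronic energy above the minimum at the reactant end of the path at ωB97M-V/def2-TZVP//B3LYP-D3(BJ)/def2-SVP in the gas phase that comes to 37.3 kcal/mol. The blind forecast of 38.0 kcal/mol for the barrier in electronic energy above the minimum at the reactant end of the path at ωB97M-V/def2-TZVP//B3LYP-D3(BJ)/def2-SVP in the gas phase came out 0.7 kcal/mol too high, which counts as a hit.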